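`C/[C:7](=[NH+:9]/[CH2-:6])[CH2:8][C:3](=O)O`

Question: for the shift of the carboxyl carbon C3 in `[CH2-]/[NH+]=C(/C)CC(=O)O`, giving `C=C(C)NCC(=O)O`, how high is the barrier, how long are the two changing bonds at the saddle point, and where on the path does that saddle point lie?

The forecaster thought at once of an intramolecular migration of the carboxyl group along a chain of carbon, nitrogen and carbon. The drawn structures support the bookkeeping. In the labelled reactant `C/[C:7](=[NH+:9]/[CH2-:6])[CH2:8][C:3](=O)O`, C3 is the carboxyl carbon and hangs on the methylene C8. C8 is joined to C7, which also carries a methyl group and is drawn with a double bond to N9. N9 bears the formal positive charge and is bonded to the methylene C6, which bears the formal negative charge. In the product `C[C:7]([NH:9][CH2:6][C:3](=O)O)=[CH2:8]` the formal charges are gone. The bond C6-C3 forms. The bond C3-C8 breaks. The bond C7-N9 drops to a single bond, and C7-C8 rises to a double bond. The atoms C3, C8, C7, N9 and C6 make up a ring of five atoms at the transition state.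

From these structures the forecaster reasoned that a charged starting material going to a neutral product should release a great deal of energy. It reasoned further that the negative methylene and the carboxyl carbon would already be close to each other in the reactant. With both points in mind, the forecaster expected the transition state to come early on the path. The breaking bond should then be stretched only somewhat, and the forming bond should still be long. On the height of the climb, the forecaster argued that the oxygens of the carboxyl group would help the migrating carbon. It thought, however, that moving a carbon group through a five-membered ring would cost something, since delocalisation in the chain should be lost on the way. The forecaster concluded that the barrier would be of middling height, and that the high energy of the starting ylide should keep it below that of an ordinary carbon shift.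

Now the calculation. The geometry comes before the energies. At the saddle point the calculation gives 2.03 Å for C6-C3 and 1.66 Å for C3-C8 at the transition state. For reference, the breaking bond starts from a C3-C8 distance of 1.54 Å at the reactant end of the path, and the new bond ends at a C6-C3 distance of 1.54 Å at the product end of the path. The saddle point has a single imaginary frequency of 326i cm-1, and of the stretching of the two forming and breaking bonds in the imaginary mode, C6-C3 makes up 94%.

How far has each bond gone? A convention is needed here: by bond order is meant the Wiberg bond order in the IAO basis, by charge the IAO charge, at B3LYP-D3(BJ)/def2-SVP. The calculation finds a C6-C3 bond order of 0.45 at the transition state and a C3-C8 bond order of 0.77. In terms of progress, C6-C3 has made 47% of its change in bond order, while C3-C8 has made 17% of its change in bond order. As for the course of events, the path runs in one stage, and along the path C6-C3 changes before C3-C8. The charges on the two carbons that join are, according to the calculation, -0.41 e on C6 at the reactant end of the path and 0.52 e on C3.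

The energies need their convention as well: barriers are counted from the minimum at the reactant end of the path; unless something else is named they are given in electronic energy, in the gas phase, at ωB97M-V/def2-TZVP//B3LYP-D3(BJ)/def2-SVP. The calculation gives a barrier of 11.4 kcal/mol in electronic energy above the minimum at the reactant end of the path at ωB97M-V/def2-TZVP//B3LYP-D3(BJ)/def2-SVP in the gas phase. For the whole step it gives a reaction energy of -34.4 kcal/mol in electronic energy between the minima at the two ends of the path at ωB97M-V/def2-TZVP//B3LYP-D3(BJ)/def2-SVP in the gas phase.

The verdicts can be taken item by item. On the place of the saddle point along the path: the blind forecast that the transition state would be early holds: this is an early transition state. On the forming bond: the blind forecast of 2.35 Å for C6-C3 at the transition state came out 0.32 Å too long. On the breaking bond: the forecast of 2.05 Å for C3-C8 came out 0.39 Å too long. On the barrier: the blind forecast of 25.0 kcal/mol for the barrier in electronic energy above the minimum at the reactant end of the path at ωB97M-V/def2-TZVP//B3LYP-D3(BJ)/def2-SVP in the gas phase came out 13.6 kcal/mol too high.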